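Start at the reactant end, with nothing yet changed. One partner is `C/[N+:8]([CH2-:5])=[CH:4]\C#N`, a three-atom unit in which N8, carrying a methyl group and a formal positive charge, stands between two carbons. C5 is a methylene end drawn with the negative charge. C4 is drawn doubly bonded to N8 and bears the cyano group. The other partner is `C[Se][CH:9]=[CH2:6]`, a vinyl selenide. C9 carries the methylseleno group and C6 is the unsubstituted methylene end of the double bond.

The product is `C[Se][C@H:9]1[CH2:5][N:8](C)[C@@H:4](C#N)[CH2:6]1`. Reading it against the starting materials shows what has to happen. C4-C6 forms, and C5-C9 forms. The alkene bond C6-C9 drops to a single bond, and so does C4-N8. The result is a five-membered ring holding one nitrogen, with the cyano group on the carbon next to nitrogen and the methylseleno group on a carbon across the ring. The calculation follows the endo shape of the transition state.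

That leaves several things open for somebody who wants to picture the event. How high is the climb? Where on the path does the top lie? Does one of the two new carbon-carbon bonds run ahead of its partner at the top? And is there any stop on the way?

Two conventions come before any number. On energies, what follows is electronic energy at B3LYP-D3(BJ)/def2-SVP in the gas phase wherever nothing else is named, with each barrier counted from the complex of the two partners. On bonding, the bond orders are of Wiberg's kind, in the IAO basis.

Now walk the path. The things to watch are the two gaps between the carbons that are to be joined, one at the cyano-bearing end and one at the methylene end. On the way up, at 26% of the stretch of the path in which the bonds change the electronic energy at B3LYP-D3(BJ)/def2-SVP in the gas phase is 2.9 kcal/mol above the complex of the two partners, with C4-C6 at 2.48 Å (bond order 0.21), C5-C9 at 2.49 Å (0.21).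

Where is the top? According to the calculation, the transition state lies at 34% of the stretch of the path in which the bonds change. In terms of bond making, judged by how far the bond changes have come, the transition state is early. As for the two new bonds against each other, at the transition state, C5-C9 and C4-C6 are about equally far along.

How high is that top? The climb comes out as a barrier of 3.2 kcal/mol in electronic energy above the complex of the two partners at B3LYP-D3(BJ)/def2-SVP in the gas phase. A single-point energy on the same geometries gives a barrier of 4.4 kcal/mol in electronic energy above the complex of the two partners at ωB97M-V/def2-TZVP//B3LYP-D3(BJ)/def2-SVP in the gas phase.

Is there a resting place beyond the top? Computed all the way through, the path has a single stage.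

What remains is the product end, where the ring is to be closed. Look again at the same two carbon-carbon distances, and at where the energy now stands against the starting complex. Close to the end, at 98% of the stretch of the path in which the bonds change the electronic energy at B3LYP-D3(BJ)/def2-SVP in the gas phase is 36.9 kcal/mol below the complex of the two partners, with C4-C6 at 1.73 Å (bond order 0.89), C5-C9 at 1.66 Å (0.93).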